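Step to work through: `C[Si](C)(C)[C@H:2]([CH:9]=[CH2:8])[O:6][C:7](C(F)(F)F)=[NH:4]>>C[Si](C)(C)/[CH:2]=[CH:9]\[CH2:8][NH:4][C:7](C(F)(F)F)=[O:6]`. N4-C8 has to form and O6-C2 has to break. Reading the left side: C2 carries the trimethylsilyl group, O6 and the vinyl group, whose carbons are C9 and C8; O6 is joined to C7, and C7 carries the trifluoromethyl group and a double bond to N4. Reading the right side: C7-O6 rises to a double bond, N4-C7 drops to a single bond, C2-C9 rises to a double bond and C9-C8 drops to a single bond.

The step drawn here, read from left to right, is a [3,3]-sigmatropic rearrangement of an allylic imidate to an amide (the Overman type).

Note for later: the saddle point and the minima on both sides were optimised at B3LYP-D3(BJ)/def2-SVP in the gas phase, and every other level here is a single point on those geometries. At the saddle point the reacting atoms form a ring of six atoms, a chair.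

Open questions. How high is the barrier at the geometry's own level? What does each other level do to that number, and in which direction? How large is the reaction energy at each of them?

Unless something else is named, an energy here is an electronic energy at B3LYP-D3(BJ)/def2-SVP in the gas phase and a barrier is counted from the reactant at its lowest located minimum.

Shifts first, one level after another. Going from B3LYP-D3(BJ)/def2-SVP to B3LYP/6-31G(d)//B3LYP-D3(BJ)/def2-SVP, in electronic energy in the gas phase, moves the barrier, counted from the reactant at its lowest located minimum, by 0.8 kcal/mol: the two values count as about the same. Next, going from B3LYP-D3(BJ)/def2-SVP to PBE0-D3(BJ)/def2-SVP//B3LYP-D3(BJ)/def2-SVP, in electronic energy in the gas phase, raises the barrier, counted from the reactant at its lowest located minimum, by 4.2 kcal/mol. And for the remaining level, going from B3LYP-D3(BJ)/def2-SVP to ωB97X-D/def2-TZVP//B3LYP-D3(BJ)/def2-SVP, in electronic energy in the gas phase, raises the barrier, counted from the reactant at its lowest located minimum, by 5.8 kcal/mol.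

Now the barriers themselves, in the same order of levels, opening with the geometry's own. The calculation gives the step a barrier of 33.1 kcal/mol at B3LYP-D3(BJ)/def2-SVP in the gas phase, in electronic energy, above the reactant at its lowest located minimum. Then comes a barrier of 33.9 kcal/mol at B3LYP/6-31G(d)//B3LYP-D3(BJ)/def2-SVP in the gas phase, in electronic energy, above the reactant at its lowest located minimum. Next stands a barrier of 37.3 kcal/mol at PBE0-D3(BJ)/def2-SVP//B3LYP-D3(BJ)/def2-SVP in the gas phase, in electronic energy, above the reactant at its lowest located minimum. The series closes with a barrier of 38.9 kcal/mol at ωB97X-D/def2-TZVP//B3LYP-D3(BJ)/def2-SVP in the gas phase, in electronic energy, above the reactant at its lowest located minimum.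

Now the reaction energies, in that order again, for the whole step from the imidate on the left to the amide on the right. The computed result for the step is a reaction energy of -18.8 kcal/mol at B3LYP-D3(BJ)/def2-SVP in the gas phase, in electronic energy, between the reactant and the product, each at its lowest located minimum. Beside it goes a reaction energy of -18.0 kcal/mol at B3LYP/6-31G(d)//B3LYP-D3(BJ)/def2-SVP in the gas phase, in electronic energy, between the reactant and the product, each at its lowest located minimum. Then comes a reaction energy of -19.7 kcal/mol at PBE0-D3(BJ)/def2-SVP//B3LYP-D3(BJ)/def2-SVP in the gas phase, in electronic energy, between the reactant and the product, each at its lowest located minimum. To finish these notes, there is a reaction energy of -19.1 kcal/mol at ωB97X-D/def2-TZVP//B3LYP-D3(BJ)/def2-SVP in the gas phase, in electronic energy, between the reactant and the product, each at its lowest located minimum.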